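Which bonds differ between the two sides of this step, and what sits at its reacting atoms? As drawn, the step is `C/[N:5]=[CH:4]/[CH-:3][N+:8]#[C:2]C1CCC1>>C[n:5]1[cH:4][cH:3][n:8][c:2]1C1CCC1`, with a cyclobutyl ring on C2, a methyl group on N5 and one hydrogen each on C3 and C4. The step drawn here, read from left to right, is a ring closure of a C-imidoyl nitrile ylide to an imidazole. The reactant is an open chain with two formal charges: the negative charge stands on C3 and the positive charge on N8, which is joined to C2 by a triple bond and to C3 by a single bond. At the other end of the chain, N5 carries a double bond to C4. The product is a neutral imidazole, a five-membered ring with two nitrogen atoms. On the product side one new bond stands, C2-N5, and it closes the ring. No bond is lost outright. In one Kekulé drawing of the product, C4-N5 drops to a single bond, C3-C4 rises to a double bond, and C2-N8 drops from a triple to a double bond. N5 then holds three single bonds, to its methyl carbon, to C2 and to C4, while N8 has C2 and C3 as its two ring neighbours and carries no substituent. The two levels differ in how the energy is computed, not in the structures: the geometries are those of B3LYP-D3(BJ)/def2-SVP; the energies are electronic, in the gas phase; each reaction energy is taken between the reactant and the product, each at its lowest located minimum. This step's reaction energy is -58.0 kcal/mol at B3LYP-D3(BJ)/def2-SVP and -55.2 kcal/mol at B3LYP-D3(BJ)/def2-TZVP; that is a shift of +2.8 kcal/mol. For this class (77 counted steps), the shift has a median of +2.9 kcal/mol, eight of ten from +2.5 kcal/mol to +3.7 kcal/mol; this step is among those counted and lies inside that span. For a further step in this class, add 2.9 kcal/mol to the value at B3LYP-D3(BJ)/def2-SVP, and the result estimates that step's reaction energy at B3LYP-D3(BJ)/def2-TZVP, allowing 0.8 kcal/mol, that span's farthest reach from its median; it is the shift's spread that the margin measures: how near either level comes to the true value is another matter. This step by the rule: -58.0 kcal/mol plus 2.9 kcal/mol comes to -55.1 kcal/mol; at B3LYP-D3(BJ)/def2-TZVP the calculation gives -55.2 kcal/mol; the two values lie 0.1 kcal/mol apart, inside the margin; if the 2.9 kcal/mol is left out, the gap comes to 2.8 kcal/mol. This step's reaction energy is better taken from ωB97M-V/def2-TZVP, which on the same geometries gives -65.6 kcal/mol.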